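What do the four paths share before they part? They all start from the same two molecules, the diene `O=[N+]([O-])/[CH:1]=[CH:7]/[CH:3]=[CH2:4]` and the dienophile `O=C1OCC[C:8]1=[CH2:6]`. In the diene, C1 carries the nitro group, C4 is a methylene end, and C7 and C3 are the two inner carbons. In the dienophile, C6 is a methylene end and C8 is a member of a five-membered ring, bonded to the carbonyl carbon of that ring. On each path, two new carbon-carbon bonds join the ends of the diene to the two atoms of the dienophile's double bond. The reacting atoms form a ring of six atoms at each transition state. In each product, C3-C7 rises to a double bond, C4-C3 drops to a single bond, C7-C1 drops to a single bond and C8-C6 drops to a single bond.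

All of this can be read off the drawings. What has to be known next is where the paths differ. The atoms can pair in two ways. One pairing runs `O=[N+]([O-])/[CH:1]=[CH:7]/[CH:3]=[CH2:4].O=C1OCC[C:8]1=[CH2:6]>>O=C1OCC[C@@:8]12[CH2:4][CH:3]=[CH:7][C@@H:1]([N+](=O)[O-])[CH2:6]2`. There C4-C8 forms and C1-C6 forms, and this pairing goes by the name meta. The other runs `O=[N+]([O-])/[CH:1]=[CH:7]/[CH:3]=[CH2:4].O=C1OCC[C:8]1=[CH2:6]>>O=C1OCC[C@@:8]12[C@H:1]([N+](=O)[O-])[CH:7]=[CH:3][CH2:4][CH2:6]2`. There C4-C6 forms and C1-C8 forms, and this pairing goes by the name ortho. Each pairing comes in two shapes. In endo, the carbonyl group in the dienophile's ring, next to C8, points towards the diene's two inner carbons, C3 and C7; in exo, it points away from them. That gives four paths: endo meta, exo ortho, endo ortho and exo meta.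

A sceptic wants three things settled before judging them. How long are the new bonds at each transition state? How far has each bond come? How high is each barrier, and can the four be told apart? Bond orders are Wiberg bond orders in the IAO basis, at B3LYP-D3(BJ)/def2-SVP.

Start with the endo meta path. The optimised structure has C4-C8 at 2.41 Å and C1-C6 at 2.13 Å at the transition state of the endo meta path. How far has each bond come? C4-C8 has made 29% of its change in bond order, and C1-C6 has made 41% of its change in bond order. How high does this structure stand? The level is ωB97M-V/def2-TZVP//B3LYP-D3(BJ)/def2-SVP in the gas phase, the energies are given in electronic energy and a barrier is counted from the separated molecules, unless something else is named. Here the calculation has a barrier on the endo meta path of 17.9 kcal/mol in electronic energy above the separated molecules at ωB97M-V/def2-TZVP//B3LYP-D3(BJ)/def2-SVP in the gas phase.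

Now the other pairing, in its exo shape. The saddle point has C4-C6 at 2.08 Å and C1-C8 at 2.54 Å at the transition state of the exo ortho path. On the bond orders, C4-C6 has made 44% of its change in bond order, and C1-C8 has made 23% of its change in bond order. The climb comes out as a barrier on the exo ortho path of 16.7 kcal/mol in electronic energy above the separated molecules at ωB97M-V/def2-TZVP//B3LYP-D3(BJ)/def2-SVP in the gas phase.

Does the endo shape of that pairing look any different? Its optimised structure has C4-C6 at 2.06 Å and C1-C8 at 2.53 Å at the transition state of the endo ortho path. Again the bond orders must be checked: C4-C6 has made 47% of its change in bond order, and C1-C8 has made 23% of its change in bond order. For the energy, the computed value is a barrier on the endo ortho path of 17.0 kcal/mol in electronic energy above the separated molecules at ωB97M-V/def2-TZVP//B3LYP-D3(BJ)/def2-SVP in the gas phase.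

That leaves the meta pairing in its exo shape, with C4-C8 at 2.40 Å and C1-C6 at 2.14 Å at the transition state of the exo meta path. As for the bond orders, C4-C8 has made 30% of its change in bond order, and C1-C6 has made 41% of its change in bond order. The climb here is a barrier on the exo meta path of 17.2 kcal/mol in electronic energy above the separated molecules at ωB97M-V/def2-TZVP//B3LYP-D3(BJ)/def2-SVP in the gas phase.

Now the four barriers side by side. How wide is the spread? The series covers a range of 1.2 kcal/mol between the lowest and the highest value of the barrier in electronic energy above the separated molecules at ωB97M-V/def2-TZVP//B3LYP-D3(BJ)/def2-SVP in the gas phase in the series. Set the two exo paths beside each other: the barrier in electronic energy above the separated molecules at ωB97M-V/def2-TZVP//B3LYP-D3(BJ)/def2-SVP in the gas phase on the exo meta path, 17.2 kcal/mol, and that on the exo ortho path, 16.7 kcal/mol, are about the same. For the two meta shapes, the barrier in electronic energy above the separated molecules at ωB97M-V/def2-TZVP//B3LYP-D3(BJ)/def2-SVP in the gas phase on the endo meta path, 17.9 kcal/mol, and that on the exo meta path, 17.2 kcal/mol, are about the same. For the two ortho shapes, the barrier in electronic energy above the separated molecules at ωB97M-V/def2-TZVP//B3LYP-D3(BJ)/def2-SVP in the gas phase of the exo ortho path and that of the endo ortho path lie 0.3 kcal/mol apart, which counts as about the same. Can one path be named from these? On that question, the exo ortho path and the endo ortho path lie too close to name a winner.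

What, then, sets the transition states apart? The geometry is the next thing to test. Which new bond is the tighter in each meta structure? In the endo shape, C1-C6 at the transition state of the endo meta path, 2.13 Å, is shorter than C4-C8, 2.41 Å. In the exo shape, C1-C6 at the transition state of the exo meta path, 2.14 Å, is shorter than C4-C8, 2.40 Å. And in each ortho structure? For the exo shape, C1-C8 at the transition state of the exo ortho path, 2.54 Å, is longer than C4-C6, 2.08 Å. For the endo shape, C1-C8 at the transition state of the endo ortho path, 2.53 Å, is longer than C4-C6, 2.06 Å. Which bond has come further in the ortho pairing? C4-C6 is further along than C1-C8 at the transition state of the exo ortho path, and at the transition state of the endo ortho path, C4-C6 is further along than C1-C8. One question remains: where along the path do these saddle points stand? The transition state is early in all four paths.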